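The bonds to be made and broken carry their atom labels in the drawn reaction `COC(=O)C[N+:1](=[CH2:2])[O-:3].COC[C:8]#[N:6]>>COC[C:8]1=[N:6][CH2:2][N:1](CC(=O)OC)[O:3]1`. The step drawn here, read from left to right, is a 1,3-dipolar cycloaddition of a nitrone to a nitrile. Two bonds have to be made: C2-N6 and O3-C8. No pair of atoms bonded on the left is parted on the right: C2-N1 drops to a single bond, and N6-C8 drops from a triple to a double bond. The nitrone supplies a chain of three atoms, C2, N1 and O3. C2 is a terminal methylene carbon with two hydrogens, double-bonded to N1. N1 carries the formal positive charge, and O3, joined to N1 by a single bond, carries the formal negative charge. The third substituent on N1 is a methylene group that leads to a methyl ester. The nitrile is methoxyacetonitrile. N6 is its terminal atom and bears no substituent, while C8 carries a methoxymethyl group, with the ether oxygen one carbon away from C8. The ester group and the ether oxygen stand outside the list of bonds that change. The two ends of the chain pair with the two ends of the triple bond: C2 with N6, and O3 with C8. The other pairing of ends is not drawn. At the saddle point, the reacting atoms form a ring of five atoms. The product holds a new five-membered ring in which neither formal charge remains. C2 is now a ring methylene between N1 and N6, and O3 now links N1 to C8, which bears the methoxymethyl group. Barriers from the separated molecules, in electronic energy, in the gas phase, on geometries optimised at B3LYP-D3(BJ)/def2-SVP. Between M06-2X/def2-TZVP and ωB97M-V/def2-TZVP this step's barrier moves by -0.7 kcal/mol: from 8.5 kcal/mol to 7.8 kcal/mol. Among the 49 steps of its class computed alike the median move is -1.3 kcal/mol; between -1.9 kcal/mol and -0.8 kcal/mol lie eight of ten: this step lies over the upper end of that span. Add the class's median to a barrier at M06-2X/def2-TZVP: in eight of ten or more of these steps the sum lay within 0.6 kcal/mol of the barrier at ωB97M-V/def2-TZVP; on a next step of the class allow for as much. On this step itself 8.5 kcal/mol with the median added gives 7.2 kcal/mol, 0.6 kcal/mol from the 7.8 kcal/mol at ωB97M-V/def2-TZVP: within that allowance; that allowance is the span's longer side: a step can lie beyond the nearer end of the span and within the allowance; with nothing added the two barriers lie 0.7 kcal/mol apart; this step is one of the 49 steps counted.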